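I start with the drawing: `COC(=O)[C:9]1=[CH:2][C@@H:4]2[C@@H](C3CC3)C[C@H:6]1[O:5][C:3]2=O>>COC(=O)[C:9]1=[CH:6]C[C@H](C2CC2)[CH:4]=[CH:2]1.O=[C:3]=[O:5]`. The ester group stands on C9. C9 is doubly bonded to C2, and C2 is joined to C4. C4 is a bridgehead and carries the carbonyl carbon C3. The carbon next to C4 carries the cyclopropyl group. C6 is the other bridgehead; it is joined to C9 and carries O5. O5 and C3 form the bridge between C6 and C4. I commit to the bookkeeping now. C4-C3 must break. C6-O5 must break. C2-C9 drops to a single bond. C4-C2 rises to a double bond. C9-C6 rises to a double bond. O5-C3 rises to a double bond, and that unit leaves as carbon dioxide. The carbon ring stays behind with its six atoms and two double bonds.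

As drawn, from left to right, this step is a retro-Diels-Alder loss of carbon dioxide from the bicyclic adduct of a 2-pyrone and an alkene.

How high is the saddle point between these two ends? And which number do I mean by the barrier, given that one saddle point can carry several? I fix my convention before anything else: barriers are counted from the reactant at its lowest located minimum; unless something else is named they are given in electronic energy, in the gas phase, at ωB97M-V/def2-TZVP//B3LYP-D3(BJ)/def2-SVP. On that footing the calculation gives a barrier of 38.3 kcal/mol in electronic energy above the reactant at its lowest located minimum at ωB97M-V/def2-TZVP//B3LYP-D3(BJ)/def2-SVP in the gas phase. That is my base, and I go through the kinds of energy one at a time.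

Zero-point energy is the vibrational energy that a molecule keeps even in its lowest vibrational state. With that term I arrive at a barrier of 35.6 kcal/mol in electronic energy with zero-point energy above the reactant at its lowest located minimum at ωB97M-V/def2-TZVP//B3LYP-D3(BJ)/def2-SVP in the gas phase. Enthalpy is my next stop, and here I have a barrier of 36.0 kcal/mol in enthalpy above the reactant at its lowest located minimum at ωB97M-V/def2-TZVP//B3LYP-D3(BJ)/def2-SVP in the gas phase. Now free energy: the computed value is a barrier of 35.1 kcal/mol in free energy (harmonic, 1 atm) above the reactant at its lowest located minimum at ωB97M-V/def2-TZVP//B3LYP-D3(BJ)/def2-SVP in the gas phase. What about the treatment of the low modes? I take that step and write down a barrier of 35.2 kcal/mol in free energy (low modes after Grimme, 1 atm) above the reactant at its lowest located minimum at ωB97M-V/def2-TZVP//B3LYP-D3(BJ)/def2-SVP in the gas phase. The standard state is the last thing I switch, and it brings me to a barrier of 35.2 kcal/mol in free energy (low modes after Grimme, 1 M) above the reactant at its lowest located minimum at ωB97M-V/def2-TZVP//B3LYP-D3(BJ)/def2-SVP in the gas phase.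

Now the starting point. One molecule goes in, so I have no pair of partners to count from. The path has a minimum at its reactant end, and I treat that as a starting point of its own. For this start I note a barrier of 38.3 kcal/mol in electronic energy above the minimum at the reactant end of the path at ωB97M-V/def2-TZVP//B3LYP-D3(BJ)/def2-SVP in the gas phase.

Where does the step lead? The step shows a reaction energy of -6.6 kcal/mol in electronic energy between the minima at the two ends of the path at B3LYP-D3(BJ)/def2-SVP in the gas phase. The step has a reaction energy of -3.8 kcal/mol in electronic energy between the minima at the two ends of the path at ωB97M-V/def2-TZVP//B3LYP-D3(BJ)/def2-SVP in the gas phase.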